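`C[C:9](C)=[C:8]=O.c1coc([C:7]#[CH:6])c1`

The bonds at stake are C9-C7, C8-C6, C9-C8 and C6-C7, all labelled on this drawing: `C[C:9](C)=[C:8]=O.c1coc([C:7]#[CH:6])c1>>C[C:9]1(C)[C:8](=O)[CH:6]=[C:7]1c1ccco1`. The step drawn here, read from left to right, is a [2+2] cycloaddition of a ketene with an alkyne to a cyclobutenone.

Start with the left partner: `C[C:9](C)=[C:8]=O` is the ketene. C8 is its central carbon, with a double bond to oxygen on one side and a double bond to C9 on the other, and it carries nothing else. C9 bears two methyl groups and no hydrogen. Now the right partner: `c1coc([C:7]#[CH:6])c1` is the alkyne, a terminal one. C6 is the end carbon and bears a hydrogen. C7 is the inner carbon and bears a furan ring, attached at the ring carbon next to the ring oxygen. So the ketene brings its C9-C8 double bond to the reaction, and the alkyne brings its C6-C7 triple bond.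

The pairing matters: C9 joins the furan-bearing C7, and C8 joins the hydrogen-bearing C6. Two bonds form, C9-C7 and C8-C6, and none of the drawn bonds breaks outright. C9-C8 drops to a single bond. C6-C7 drops to a double bond. The carbon-oxygen double bond at C8 stays as drawn, and so do the methyl groups and the furan ring.

What is new in `C[C:9]1(C)[C:8](=O)[CH:6]=[C:7]1c1ccco1` is a four-membered ring, closed through C9-C7 and C8-C6, with a ketone at C8 and the C6-C7 double bond inside the ring. C9 now bears four single bonds, two of them to its methyl groups.

Both barriers are electronic energies in the gas phase, counted from the separated molecules, on geometries from B3LYP-D3(BJ)/def2-SVP. This step's barrier reads 22.0 kcal/mol at M06-2X/def2-TZVP and 22.2 kcal/mol at ωB97M-V/def2-TZVP, a move by +0.2 kcal/mol. That move has a median of -0.8 kcal/mol in its class (70 steps computed alike) and runs from -1.5 kcal/mol to +0.3 kcal/mol in eight of ten: this step lies inside that span. Add the class's median to a barrier at M06-2X/def2-TZVP: in eight of ten or more of these steps the sum lay within 1.1 kcal/mol of the barrier at ωB97M-V/def2-TZVP; on a next step of the class allow for as much. This step's own sum, 21.2 kcal/mol, misses its barrier at ωB97M-V/def2-TZVP by 1.0 kcal/mol: within the allowance; taken as it is, the barrier at M06-2X/def2-TZVP misses that at ωB97M-V/def2-TZVP by 0.2 kcal/mol; this step is one of the 70 steps counted.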